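Let us read off which groups sit where in `CC(C)(C)[S@@:4](=O)[O:8][CH2:6][C:1](C(=O)C(F)(F)F)=[CH2:5]>>CC(C)(C)[S:4](=O)([CH2:5][C:1](C(=O)C(F)(F)F)=[CH2:6])=[O:8]`. On the left, C1 is the middle carbon of the allyl unit. It carries a ketone carbonyl capped by a trifluoromethyl group, the methylene end C5 joined to it by a double bond, and a second methylene, C6, joined to it by a single bond. C6 bears O8, and O8 is bonded to S4. The sulfur S4 holds a tert-butyl group and another oxygen, drawn double. On the right, S4 keeps the tert-butyl group and that oxygen, O8 is drawn double to S4, and C5 is the carbon neighbour of S4. The ketone and its trifluoromethyl group stay on C1 on both sides, and the double bond from C1 now runs to C6.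

The step drawn here, read from left to right, is a [2,3] rearrangement of an allyl sulfinate to an allyl sulfone.

Reading the two sides against each other, C5-S4 forms and C6-O8 breaks. C1-C6 rises to a double bond, C5-C1 drops to a single bond, and O8-S4 rises to a double bond. The atoms S4, O8, C6, C1 and C5 are the reacting atoms, and at the transition state they form a ring of five atoms.

Now we need numbers on the board. The setting, unless another is named: electronic energy, B3LYP-D3(BJ)/def2-SVP, the gas phase, with a barrier measured from the minimum at the reactant end of the path. By bond order is meant the Wiberg bond order in the IAO basis, by charge the IAO charge.

Let us put a finger on C5-S4 and C6-O8. 25% of the way along the stretch of the path in which the bonds change, the electronic energy at B3LYP-D3(BJ)/def2-SVP in the gas phase lies 19.5 kcal/mol above the minimum at the reactant end of the path; C5-S4 measures 2.39 Å (bond order 0.22), C6-O8 measures 1.50 Å (0.87).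

Where does the transition state lie? The transition state comes at 54% of the stretch of the path in which the bonds change.

How high is the climb? The calculation gives a barrier of 25.8 kcal/mol above the minimum at the reactant end of the path, in electronic energy at B3LYP-D3(BJ)/def2-SVP in the gas phase. Beside it stands a barrier of 21.7 kcal/mol above the minimum at the reactant end of the path, in electronic energy at ωB97M-V/def2-TZVP//B3LYP-D3(BJ)/def2-SVP in the gas phase.

Which of the two bonds has come further at that saddle point? At the transition state, C5-S4 is further along than C6-O8.

Do the two bonds change together, or one after the other? Along the path C5-S4 changes before C6-O8.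

At what point of the stretch does each bond reach the middle of its change? C5-S4 has made half of its change by 38% of the stretch of the path in which the bonds change, and C6-O8 has made half of its change by 61% of that stretch.

The path runs in one stage.

We turn once more to C5-S4 and C6-O8. 98% of the way along the stretch of the path in which the bonds change, the electronic energy at B3LYP-D3(BJ)/def2-SVP in the gas phase lies 9.0 kcal/mol above the minimum at the reactant end of the path; C5-S4 measures 1.90 Å (bond order 0.71), C6-O8 measures 2.45 Å (0.07). The path goes on beyond the point at 98% of that stretch: the energy there is still 9.0 kcal/mol above the minimum at the product end of the path. The calculation gives a reaction energy that comes to 0.0 kcal/mol between the minima at the two ends of the path, in electronic energy at B3LYP-D3(BJ)/def2-SVP in the gas phase. The def2-SVP basis is too small for the bonds of oxidised sulfur. With the geometries unchanged, a better level, ωB97M-V/def2-TZVP, gives this step a reaction energy of -12.7 kcal/mol.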